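How high is the barrier of the step `C=C/[C:3](C(N)=O)=[CH:8]\[CH:1]=[CH:9]/[CH3:4]>>C=C[C@H:3](C(N)=O)/[CH:8]=[CH:1]\[CH:9]=[CH2:4]`, and how far does that number move with the way it is counted?

The H4-C3 bond has to form and the H4-C4 bond has to break. H4 travels from the methyl carbon C4 to C3, the carbon that bears the amide group and the vinyl group and carries no hydrogen in the reactant. Along the chain between these two carbons, C4-C9 rises to a double bond, C1-C8 rises to a double bond, C9-C1 drops to a single bond, and C8-C3 drops to a single bond. In the product, C3 carries four different groups and C4 is a methylene end.

As drawn, from left to right, this step is a [1,5]-sigmatropic hydrogen shift.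

How high does the saddle point of this shift stand, and which kind of energy is meant when a barrier is quoted? The level is ωB97M-V/def2-TZVP//B3LYP-D3(BJ)/def2-SVP in the gas phase, the energies are given in electronic energy and a barrier is counted from the reactant at its lowest located minimum, unless something else is named. On that footing, the step has a barrier of 41.1 kcal/mol at ωB97M-V/def2-TZVP//B3LYP-D3(BJ)/def2-SVP in the gas phase, in electronic energy, above the reactant at its lowest located minimum.

What becomes of this number as the vibrations of the molecule enter? The first kind of energy to consider brings a barrier of 37.8 kcal/mol at ωB97M-V/def2-TZVP//B3LYP-D3(BJ)/def2-SVP in the gas phase, in electronic energy with zero-point energy, above the reactant at its lowest located minimum. Enthalpy brings a barrier of 37.1 kcal/mol at ωB97M-V/def2-TZVP//B3LYP-D3(BJ)/def2-SVP in the gas phase, in enthalpy, above the reactant at its lowest located minimum.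

The free energy of activation is the free energy of the saddle point minus that of the reactant, at a stated temperature and standard state. Here the calculation arrives at a barrier of 39.3 kcal/mol at ωB97M-V/def2-TZVP//B3LYP-D3(BJ)/def2-SVP in the gas phase, in free energy (harmonic, 1 atm), above the reactant at its lowest located minimum. A separate treatment of the low modes yields a barrier of 38.9 kcal/mol at ωB97M-V/def2-TZVP//B3LYP-D3(BJ)/def2-SVP in the gas phase, in free energy (low modes after Grimme, 1 atm), above the reactant at its lowest located minimum. What does the choice of standard state do to these two values? The harmonic treatment comes to a barrier of 39.3 kcal/mol at ωB97M-V/def2-TZVP//B3LYP-D3(BJ)/def2-SVP in the gas phase, in free energy (harmonic, 1 M), above the reactant at its lowest located minimum. The low-mode treatment comes to a barrier of 38.9 kcal/mol at ωB97M-V/def2-TZVP//B3LYP-D3(BJ)/def2-SVP in the gas phase, in free energy (low modes after Grimme, 1 M), above the reactant at its lowest located minimum.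

What do other levels give on the same geometries? Side by side, the barrier in electronic energy above the reactant at its lowest located minimum in the gas phase, always with the saddle point and the minima on both sides as optimised at B3LYP-D3(BJ)/def2-SVP, comes to 39.6 kcal/mol at B3LYP-D3(BJ)/def2-SVP, 44.3 kcal/mol at B3LYP/6-31G(d), 41.3 kcal/mol at B3LYP-D3(BJ)/6-31G(d), 40.1 kcal/mol at ωB97X-D/def2-SVP and 41.1 kcal/mol at ωB97M-V/def2-TZVP. As for the shifts, with B3LYP-D3(BJ)/def2-SVP as the reference, B3LYP/6-31G(d)//B3LYP-D3(BJ)/def2-SVP gives a barrier, counted from the reactant at its lowest located minimum, that is 4.7 kcal/mol higher, in electronic energy in the gas phase. Next, with B3LYP-D3(BJ)/def2-SVP as the reference, B3LYP-D3(BJ)/6-31G(d)//B3LYP-D3(BJ)/def2-SVP gives a barrier, counted from the reactant at its lowest located minimum, that is 1.7 kcal/mol higher, in electronic energy in the gas phase. Finally, with B3LYP-D3(BJ)/def2-SVP as the reference, ωB97X-D/def2-SVP//B3LYP-D3(BJ)/def2-SVP moves the barrier, counted from the reactant at its lowest located minimum, by no more than 0.5 kcal/mol, in electronic energy in the gas phase: the two values count as about the same.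

What does a continuum medium do to the barrier? For the first medium, going from the gas phase to a conductor-like polarizable continuum model of acetonitrile at B3LYP-D3(BJ)/def2-SVP, in electronic energy, moves the barrier, counted from the reactant at its lowest located minimum, by 0.1 kcal/mol: the two values count as about the same. With the second model, going from the gas phase to the SMD (solvation model based on density) continuum model of acetonitrile at B3LYP-D3(BJ)/def2-SVP, in electronic energy, moves the barrier, counted from the reactant at its lowest located minimum, by 0.4 kcal/mol: the two values count as about the same. For the other medium, going from the gas phase to a conductor-like polarizable continuum model of toluene at B3LYP-D3(BJ)/def2-SVP, in electronic energy, moves the barrier, counted from the reactant at its lowest located minimum, by 0.1 kcal/mol: the two values count as about the same. With its second model, going from the gas phase to the SMD (solvation model based on density) continuum model of toluene at B3LYP-D3(BJ)/def2-SVP, in electronic energy, moves the barrier, counted from the reactant at its lowest located minimum, by 0.5 kcal/mol: the two values count as about the same.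

Where does the step lead once H4 has reached C3? The step has a reaction energy of 5.0 kcal/mol at B3LYP-D3(BJ)/def2-SVP in the gas phase, in electronic energy, between the minima at the two ends of the path. The path shows a reaction energy of 2.0 kcal/mol at ωB97M-V/def2-TZVP//B3LYP-D3(BJ)/def2-SVP in the gas phase, in electronic energy, between the minima at the two ends of the path.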